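Study notes, one step. `C1(c2ccccc2)CC[N:5](CC1)C[C@H]1OC(C(CC)(CC)C1)=O.c1(F)ccc(cc1)[CH2:8][Br:3]>>CCC1(CC)C[C@@H](C[N@+:5]2([CH2:8]c3ccc(F)cc3)CC[C@@H](c3ccccc3)CC2)OC1=O.[Br-:3]`

N5 carries three carbons: two ring methylenes and the methylene that links it to the ring holding the ester group. The ester ring has five atoms, with two ethyl groups on the carbon next to the carbonyl. The amine ring has six atoms. A phenyl group sits on its carbon opposite N5. C8 is a methylene carrying Br3 and a benzene ring, with fluorine para to C8.

What happens here is a halide displacement at carbon by a tertiary amine.

One bond forms, N5-C8, and one breaks, C8-Br3. In the product N5 bears four carbons and a formal plus charge, and Br3 is bromide.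

Open questions: how long are these two bonds at the saddle point, how much bond does each have there, which partner gives electrons, and how large is the barrier?

The computed reactant picture has C8-Br3 of length 1.96 Å at the reactant end of the path. The transition state shows N5-C8 measuring 1.99 Å and C8-Br3 at 2.59 Å in the transition state. The product picture has N5-C8 measuring 1.54 Å at the path's product end.

How much bond is there at the saddle point? Here GFN2-xTB supplied both the charges and the Wiberg bond orders. The transition state carries a bond order of 0.36 for N5-C8 at the transition state and a bond order of 0.44 for C8-Br3.

Which partner gives electrons? The substrate has given up charge at the saddle point, and the fluorobenzyl bromide has taken up charge at the transition state.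

That leaves the height of the step.

OrbMol v2 (a neural network potential) yielded both energies and geometries.

For the energy, energies are gas-phase free energy (298 K and 1 atm, low modes treated after Grimme), measured from the complex of the two partners, unless said otherwise.

For this step the computation shows a barrier of 28.6 kcal/mol. The path was followed from one starting conformer. The potential was trained to match ωB97M-V/def2-TZVPD.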